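I start with the bonds in `c1cc(C[C:6](Cc2ccoc2)=[O+:1][O-:9])co1>>c1cc(C[C:6]2(Cc3ccoc3)[O:9][O:1]2)co1`. C6-O9 has to form. C6-O1 drops to a single bond. O1 and O9 stay joined, and the drawing shows no bond that breaks. The step drawn here, read from left to right, is a closure of a carbonyl oxide to a dioxirane.

Now I take stock of the atoms. In the reactant, C6 is double-bonded to O1. O1 carries a positive formal charge and O9 a negative one. C6, O1 and O9 make a chain of three atoms, with O1 in the middle. So the new bond joins the two ends of that chain. The product has a three-membered ring of one carbon and two oxygens, and it carries no formal charges.

Next, the neighbours. C6 bears two methylene groups. Each methylene leads to a furan ring, attached at the ring's third position. The two substituents are identical as drawn. Neither furan ring changes a bond in the drawing. That settles the structures, and I move on to the path.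

How close do the two ends come at the saddle point? The optimised structure has C6-O9 at 2.03 Å at the transition state, against C6-O9 at 1.39 Å at the product end of the path.

I need the bonding as well as the distance. The charges are IAO charges and the bond orders are of Wiberg's kind, in the IAO basis, at B3LYP-D3(BJ)/def2-SVP. How far has each bond moved? The saddle point carries a C6-O9 bond order of 0.36 at the transition state and a C6-O1 bond order of 1.35. C6-O9 stands at 9% of its change in bond order. This is an early transition state. The path runs in one stage.

Now the two atoms that meet. What happens to the charge on each between the reactant and the saddle point? The calculation has a charge of 0.30 e on C6 at the reactant end of the path, and then a charge of 0.43 e on C6 at the transition state. For the other end I read a charge of -0.47 e on O9 at the reactant end of the path, and then a charge of -0.44 e on O9 at the transition state.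

I turn to the energies now. What follows is electronic energy at ωB97M-V/def2-TZVP on geometries from B3LYP-D3(BJ)/def2-SVP in the gas phase wherever nothing else is named, with each barrier counted from the minimum at the reactant end of the path. How high is the climb? This step faces a barrier of 21.3 kcal/mol in electronic energy above the minimum at the reactant end of the path at ωB97M-V/def2-TZVP//B3LYP-D3(BJ)/def2-SVP in the gas phase.

Does a continuum medium move that climb? Going from the gas phase to the SMD (solvation model based on density) continuum model of acetonitrile at B3LYP-D3(BJ)/def2-SVP, in electronic energy, moves the barrier, counted from the reactant at its lowest located minimum, by 0.7 kcal/mol, which counts as about the same.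

Where does the step end? The calculation arrives at a reaction energy of -24.0 kcal/mol in electronic energy between the minima at the two ends of the path at ωB97M-V/def2-TZVP//B3LYP-D3(BJ)/def2-SVP in the gas phase.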